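Two bonds have to be made in `Cl[C:4]#[N+:8][O-:1].FC(F)(F)Oc1cccc([CH:2]=[O:5])c1>>FC(F)(F)Oc1cccc([C@H:2]2[O:1][N:8]=[C:4](Cl)[O:5]2)c1`: C4-O5 and O1-C2. Nothing is drawn as breaking outright. O5-C2 drops to a single bond, and C4-N8, drawn triple on the left, is drawn double on the right. The chlorine stays on C4, and the aryl ring with its trifluoromethoxy group stays on C2. The new ring of the product holds five atoms: O1, N8, C4, O5 and C2.

The step drawn here, read from left to right, is a 1,3-dipolar cycloaddition of a nitrile oxide to a carbonyl group.

The saddle point and the minima on both sides were optimised at B3LYP-D3(BJ)/def2-SVP, in the gas phase. At the saddle point the reacting atoms form a ring of five atoms. Every other level is a single point on those structures.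

What does going from the geometry's own level to each other level do to the barrier? How high is the barrier at each level? And which reaction energy belongs to each?

What follows is electronic energy at B3LYP-D3(BJ)/def2-SVP in the gas phase, with each barrier counted from the complex of the two partners, wherever nothing else is named. Begin with the two levels whose names start like that of the geometry's own level. Set against B3LYP-D3(BJ)/def2-SVP, B3LYP/6-31G(d)//B3LYP-D3(BJ)/def2-SVP lowers the barrier, counted from the complex of the two partners, by 2.4 kcal/mol; both barriers are in electronic energy in the gas phase. Set against B3LYP-D3(BJ)/def2-SVP, B3LYP-D3(BJ)/def2-TZVP//B3LYP-D3(BJ)/def2-SVP moves the barrier, counted from the complex of the two partners, by 0.6 kcal/mol: the two values count as about the same; both barriers are in electronic energy in the gas phase.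

Now comes a different functional on the basis set of the geometry's own level. Set against B3LYP-D3(BJ)/def2-SVP, PBE0-D3(BJ)/def2-SVP//B3LYP-D3(BJ)/def2-SVP moves the barrier, counted from the complex of the two partners, by 0.5 kcal/mol: the two values count as about the same; both barriers are in electronic energy in the gas phase.

The two remaining names belong to one family of functionals. Set against B3LYP-D3(BJ)/def2-SVP, ωB97M-V/def2-TZVP//B3LYP-D3(BJ)/def2-SVP moves the barrier, counted from the complex of the two partners, by 0.4 kcal/mol: the two values count as about the same; both barriers are in electronic energy in the gas phase. Set against B3LYP-D3(BJ)/def2-SVP, ωB97X-D/def2-SVP//B3LYP-D3(BJ)/def2-SVP raises the barrier, counted from the complex of the two partners, by 2.3 kcal/mol; both barriers are in electronic energy in the gas phase.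

The barriers themselves stand in the same order, behind the value at the geometry's own level. One set of structures, the saddle point and the minima on both sides as optimised at B3LYP-D3(BJ)/def2-SVP, gives a barrier in electronic energy above the complex of the two partners in the gas phase of 14.8 kcal/mol at B3LYP-D3(BJ)/def2-SVP, 12.4 kcal/mol at B3LYP/6-31G(d), 14.2 kcal/mol at B3LYP-D3(BJ)/def2-TZVP, 14.3 kcal/mol at PBE0-D3(BJ)/def2-SVP, 15.2 kcal/mol at ωB97M-V/def2-TZVP and 17.1 kcal/mol at ωB97X-D/def2-SVP.

Which reaction energy belongs to each level, taken in that order again? For the step as a whole, the calculation gives a -27.0 kcal/mol reaction energy in electronic energy between the minima at the two ends of the path at B3LYP-D3(BJ)/def2-SVP in the gas phase. Next in line stand a -33.3 kcal/mol reaction energy in electronic energy between the minima at the two ends of the path at B3LYP/6-31G(d)//B3LYP-D3(BJ)/def2-SVP in the gas phase and a -26.6 kcal/mol reaction energy in electronic energy between the minima at the two ends of the path at B3LYP-D3(BJ)/def2-TZVP//B3LYP-D3(BJ)/def2-SVP in the gas phase. Then come a -34.1 kcal/mol reaction energy in electronic energy between the minima at the two ends of the path at PBE0-D3(BJ)/def2-SVP//B3LYP-D3(BJ)/def2-SVP in the gas phase and a -38.6 kcal/mol reaction energy in electronic energy between the minima at the two ends of the path at ωB97M-V/def2-TZVP//B3LYP-D3(BJ)/def2-SVP in the gas phase. The sequence closes with a -34.4 kcal/mol reaction energy in electronic energy between the minima at the two ends of the path at ωB97X-D/def2-SVP//B3LYP-D3(BJ)/def2-SVP in the gas phase.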